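Reacting atoms first, read straight off the drawing `Fc1ccc[c:3]([N:1]=[N+:6]=[N-:5])[n:4]1`. N4 is the ring nitrogen of a pyridine ring, and C3 is its ring neighbour. C3 carries the azide group through N1. The azide chain runs N1, N6, N5: N6 has the formal plus charge, N5 has the formal minus charge, and N5 is the free end of the chain. On the other side of N4 sits the ring carbon that bears the fluorine, so this substituent is attached directly next to a reacting atom. The other three ring carbons each carry a hydrogen. So the starting molecule, `[N-]=[N+]=Nc1cccc(F)n1`, is a pyridine with an azide group on one carbon beside the ring nitrogen and a fluorine on the other.

Now the change. The free end of the azide bonds to the ring nitrogen: N4-N5 forms. No atom leaves, no hydrogen moves, and reactant and product are isomers. In the same step C3-N1 gains double-bond character.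

The product is `Fc1cccc2nnnn12`, with labels `Fc1ccc[c:3]2[n:1][n:6][n:5][n:4]12`, and it is drawn with no formal charges. It has two fused rings, one six-membered and one five-membered. The five-membered ring is a tetrazole, with four nitrogens and one carbon. Going round it: C3, N1, N6, N5, N4. All three azide nitrogens now stand in this new ring, and C3 and N4 are shared by both rings. The fluorine stays on its carbon in the six-membered ring, and that carbon is bonded to N4 at the ring fusion.

A card of this reaction's class is counted over 40 reactions that we have computed ourselves, each with a path that joins its two ends; each is, as drawn, an azide-tetrazole ring closure; all of them start from a 2-azidopyridine with a group at position 6. The level is ωB97M-V/def2-TZVP//B3LYP-D3(BJ)/def2-SVP in the gas phase, the energies are electronic, and a barrier counts from the minimum at the reactant end of the path. On the card the middle eight tenths of the barriers run from 19.6 kcal/mol to 22.3 kcal/mol, around a median of 20.2 kcal/mol. The card's test on itself: each member is left out in turn and given the median of the others; the mean absolute error is 0.9 kcal/mol, and 88% of the estimates lie within two kcal/mol. Made without this reaction, the estimate is 20.2 kcal/mol. Computed for this reaction itself, the barrier is 23.5 kcal/mol. This barrier lies over the upper end of the span in which eight of ten of the card's barriers lie. The estimate is 3.3 kcal/mol too low; this miss is larger than the card's mean error, 0.9 kcal/mol. At the saddle point, for N4-N5 eight of ten of the card's reactions have 1.89 Å to 1.98 Å, the card estimates 1.96 Å, and the calculation gives 1.88 Å. By how far its bonds have changed, this is a central transition state.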